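In `CC(=O)[CH:5]=[N+:4]=[N-:1].C[C:6](CO)=[CH2:2]>>CC(=O)[C@@H:5]1[N:4]=[N:1][CH2:2][C@@:6]1(C)CO` the bonds that have to be made are C5-C6 and N1-C2. Nothing on the list of changes breaks as drawn. C5-N4 drops to a single bond. C6-C2 drops to a single bond. N4-N1 is drawn as a double bond on both sides of the arrow.

Take the left-hand partner, a diazo ketone. C5 carries one hydrogen and the acetyl group, and a double bond joins it to N4, which bears a formal positive charge. A double bond joins N4 in turn to the terminal N1, which bears a formal negative charge. The chain of C5, N4 and N1 is the unit that adds across the alkene. The other partner is an alkene that carries a hydroxyl group: C6 bears a methyl group and a hydroxymethyl group, and C2 is the methylene end of the double bond.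

Reading the labels across the arrow gives the regiochemistry: C5 is joined to the substituted carbon C6, and the terminal N1 to the methylene end C2. The product is a neutral ring of five atoms, a pyrazoline, with the ring order C5, N4, N1, C2, C6. In that ring C6 is a quaternary carbon that keeps its methyl and hydroxymethyl groups, C5 keeps its hydrogen and its acetyl group, and both are stereocentres as drawn. The hydroxyl group and the acetyl carbonyl stand outside the bonds that change. All of this happens in one step, through a transition state at which the reacting atoms form a ring of five atoms and the acetyl carbonyl is s-trans to the C5-N4 bond. How high is that saddle point?

Each number in a solvent rests on single points at the gas-phase geometries, in electronic energy at B3LYP-D3(BJ)/def2-SVP, and is set against the gas phase; the barrier is counted from the complex of the two partners; up to 0.5 kcal/mol counts as about the same. The calculation gives this cycloaddition a barrier of 25.8 kcal/mol in the gas phase. Acetonitrile lowers the barrier by 0.1 kcal/mol in the conductor-like model and lowers it by 1.0 kcal/mol in SMD: the first counts as about the same as in the gas phase. Toluene lowers the barrier by 0.1 kcal/mol in the conductor-like model and lowers it by 0.7 kcal/mol in SMD: the first counts as about the same as in the gas phase. Acetonitrile and toluene leave the barrier about where the other does, 0.0 kcal/mol apart, both in the conductor-like model. By charge is meant the IAO charge. The labelled atoms are the diazo carbon C5, its nitrogens N4 and N1, and the alkene carbons C6 and C2; at them C5-C6 and N1-C2 form, and C5-N4 and C6-C2 drop to a single bond. At the transition state the labelled atoms bear 0.27 e less charge, signs aside, than at the reactant end of the path. Take 100 steps computed alike whose labelled atoms bear over 0.10 e less charge, signs aside, at the transition state: acetonitrile in the conductor-like model lowers the barrier in 31 of them, leaves it about the same in 35 and raises it in 34; this step is among the 35 with about the same barrier; in SMD acetonitrile lowers this step's barrier.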